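What does the step `C=[C:1]1C[C-:2](C)[C:4](=[CH2:6])[N@@H+:3]1C>>C=[C:1]1C[C:2]1(C)[C:4](=[CH2:6])[NH:3]C` do, and what do I allow for when I estimate the barrier of a next step like it?

The bond to make is C2-C1 and the bond to break is N3-C1. In this step, as in every member of its class, a carbon-carbon bond forms and a carbon-nitrogen bond breaks; the members are steps that start from one molecule, all from a public data set and recomputed here. Membership goes by the changing bonds and by which of them share an atom, not by what else the molecule bears; the largest member has 10 non-hydrogen atoms.

Start with the reactant, `C=[C:1]1C[C-:2](C)[C:4](=[CH2:6])[N@@H+:3]1C`. It has a five-membered ring made of C1, an unlabelled methylene carbon, C2, C4 and N3. C1 is bonded to N3 and to the ring methylene carbon, and it carries an exocyclic methylene group through a double bond. C2 bears a methyl group and the formal negative charge, and it has no hydrogen as drawn. C4 stands between C2 and N3 and has a double bond to C6, a methylene end. N3 bears a methyl group, one hydrogen and the formal positive charge. The molecule as a whole is neutral.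

C1 and C2 are both bonded to the ring methylene carbon, so the new bond C2-C1 closes a three-membered ring, and the loss of N3-C1 opens the five-membered one. In the product, `C=[C:1]1C[C:2]1(C)[C:4](=[CH2:6])[NH:3]C`, that new all-carbon ring has C2 as a neutral ring carbon bearing the methyl group and C4, while N3 is a neutral amine nitrogen bonded to C4, its methyl group and its hydrogen.

Barriers from the minimum at the reactant end of the path, in electronic energy, in the gas phase, on geometries optimised at B3LYP-D3(BJ)/def2-SVP. The barrier of this step: 27.4 kcal/mol at B3LYP/def2-SVP; 28.3 kcal/mol at B3LYP-D3(BJ)/def2-SVP; the move, +0.9 kcal/mol. Eight of ten of the 155 steps of its class computed alike show a move between -0.3 kcal/mol and +0.8 kcal/mol, with a median of +0.3 kcal/mol: this step lies over the upper end of that span. A small median move, +0.3 kcal/mol: the allowance is what to mind; for a next step of this class computed alike, add the class's median to its barrier at B3LYP/def2-SVP and allow 0.6 kcal/mol either way for the barrier at B3LYP-D3(BJ)/def2-SVP: the sum lay that near in eight of ten or more of the steps counted. This step's own barriers, 27.4 kcal/mol at B3LYP/def2-SVP and 28.3 kcal/mol at B3LYP-D3(BJ)/def2-SVP, differ by 0.9 kcal/mol; the sum with the median, 27.7 kcal/mol, is 0.6 kcal/mol off, within the allowance; the allowance is the greater distance from the median to an end of the span, so a step past the end nearer the median may still lie within it. This step is itself among the 155 steps counted.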